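`CC(C)[N:2]=[N+:8]=[N-:3].C[C:9](C1CC1)=[CH2:4]`

Which number do I quote as the barrier of this step, when the same saddle point can be given in so many ways?

Begin with the drawing. On the azide, N2 carries the isopropyl group; on the alkene, C9 carries a methyl group and a cyclopropyl ring, and C4 is a methylene end. The step as drawn is `CC(C)[N:2]=[N+:8]=[N-:3].C[C:9](C1CC1)=[CH2:4]>>CC(C)[N:2]1[N:8]=[N:3][C@:9](C)(C2CC2)[CH2:4]1`. Two bonds form, N2-C4 and N3-C9. C4-C9 drops to a single bond, and so does N2-N8. The product is a five-membered ring.

As drawn, from left to right, this step is a 1,3-dipolar cycloaddition of an azide to an alkene.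

The forecaster reasoned that a plain alkyl azide and an alkene with no conjugating group would make a poor orbital match. It reasoned that the fully substituted C9 and the isopropyl group on N2 would raise the barrier. The cyclopropyl ring was thought to offer only modest help. The forecaster expected the step to be exothermic, with two new sigma bonds in place of a carbon-carbon pi bond and a nitrogen-nitrogen pi bond. It reasoned that the quaternary carbon would temper that release of energy.

Now for a figure, and first its terms: unless something else is named, an energy here is an electronic energy at ωB97M-V/def2-TZVP on geometries from B3LYP-D3(BJ)/def2-SVP in the gas phase and a barrier is counted from the separated molecules. On those terms the calculation gives a 21.4 kcal/mol barrier at ωB97M-V/def2-TZVP//B3LYP-D3(BJ)/def2-SVP in the gas phase, in electronic energy, above the separated molecules. The blind forecast of 27.0 kcal/mol for the barrier in electronic energy above the separated molecules at ωB97M-V/def2-TZVP//B3LYP-D3(BJ)/def2-SVP in the gas phase lies 5.6 kcal/mol over the calculated value.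

Keep the saddle point and change the kind of energy. With zero-point energy included, the climb comes out as a 22.4 kcal/mol barrier at ωB97M-V/def2-TZVP//B3LYP-D3(BJ)/def2-SVP in the gas phase, in electronic energy with zero-point energy, above the separated molecules.

The enthalpy of activation is the heat content of the saddle point minus that of the separated molecules, with the zero-point energy, the thermal energy and the pressure-volume term all counted. For enthalpy, the calculation has a 21.9 kcal/mol barrier at ωB97M-V/def2-TZVP//B3LYP-D3(BJ)/def2-SVP in the gas phase, in enthalpy, above the separated molecules. Free energy brings a 35.1 kcal/mol barrier at ωB97M-V/def2-TZVP//B3LYP-D3(BJ)/def2-SVP in the gas phase, in free energy (harmonic, 1 atm), above the separated molecules. Treating the low modes after Grimme brings a 35.9 kcal/mol barrier at ωB97M-V/def2-TZVP//B3LYP-D3(BJ)/def2-SVP in the gas phase, in free energy (low modes after Grimme, 1 atm), above the separated molecules. The standard state is the next choice, and there we find a 33.2 kcal/mol barrier at ωB97M-V/def2-TZVP//B3LYP-D3(BJ)/def2-SVP in the gas phase, in free energy (harmonic, 1 M), above the separated molecules. With the low modes after Grimme as well, the figure is a 34.0 kcal/mol barrier at ωB97M-V/def2-TZVP//B3LYP-D3(BJ)/def2-SVP in the gas phase, in free energy (low modes after Grimme, 1 M), above the separated molecules.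

Now hold the geometries fixed and vary the level. The barrier in electronic energy above the separated molecules in the gas phase, always with the saddle point and the minima on both sides as optimised at B3LYP-D3(BJ)/def2-SVP, comes to 15.3 kcal/mol at B3LYP-D3(BJ)/def2-SVP, 24.0 kcal/mol at M06-2X/def2-TZVP, 15.2 kcal/mol at PBE0-D3(BJ)/def2-SVP, 20.8 kcal/mol at ωB97X-D/6-311+G(d,p) and 21.4 kcal/mol at ωB97M-V/def2-TZVP. Set against the level of the geometries, the other levels stand as follows. Going from B3LYP-D3(BJ)/def2-SVP to M06-2X/def2-TZVP//B3LYP-D3(BJ)/def2-SVP, in electronic energy in the gas phase, raises the barrier, counted from the separated molecules, by 8.7 kcal/mol. Going from B3LYP-D3(BJ)/def2-SVP to ωB97X-D/6-311+G(d,p)//B3LYP-D3(BJ)/def2-SVP, in electronic energy in the gas phase, raises the barrier, counted from the separated molecules, by 5.5 kcal/mol. Going from B3LYP-D3(BJ)/def2-SVP to PBE0-D3(BJ)/def2-SVP//B3LYP-D3(BJ)/def2-SVP, in electronic energy in the gas phase, moves the barrier, counted from the separated molecules, by 0.1 kcal/mol: the two values count as about the same.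

That leaves where the step leads, which is the ring `CC(C)N1C[C@@](C)(C2CC2)N=N1`. The step has a -27.0 kcal/mol reaction energy at ωB97M-V/def2-TZVP//B3LYP-D3(BJ)/def2-SVP in the gas phase, in electronic energy, between the minima at the two ends of the path. It also shows a -22.2 kcal/mol reaction energy at B3LYP-D3(BJ)/def2-SVP in the gas phase, in electronic energy, between the minima at the two ends of the path. It carries a -31.7 kcal/mol reaction energy at ωB97M-V/def2-TZVP//B3LYP-D3(BJ)/def2-SVP in the gas phase, in electronic energy, between the separate, relaxed molecules of the two sides. The blind forecast of -26.0 kcal/mol for the reaction energy in electronic energy between the separate, relaxed molecules of the two sides at ωB97M-V/def2-TZVP//B3LYP-D3(BJ)/def2-SVP in the gas phase lies 5.7 kcal/mol over the calculated value.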